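Start with the substrate, `CN(C)C(=O)[C@H:6]1[CH2:4][C:3](=O)[N:8]1C`: C6 bears the dimethylamide group, joined through its carbonyl carbon, plus one hydrogen, and it is the drawn stereocentre; N8 bears a methyl group; C3 is the ring's carbonyl carbon; C4 is a methylene lying between C3 and C6. The reactant's ring has four atoms, and the amide inside it is a second amide besides the dimethylamide group.

With the labels on, the step is `CN(C)C(=O)[C@H:6]1[CH2:4][C:3](=O)[N:8]1C>>CN(C)C(=O)[CH:6]=[CH2:4].C[N:8]=[C:3]=O`.

As drawn, from left to right, this step is a [2+2] cycloreversion of a beta-lactam to an alkene and an isocyanate.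

Two ring bonds go: C4-C3 breaks and C6-N8 breaks, on opposite sides of the ring. C4-C6 rises to a double bond, and N8-C3 rises to a double bond. The ring is gone, and two molecules stand in its place. In the alkene `[CH2:4]=[CH:6]C(=O)N(C)C`, C4 is a terminal methylene, while C6 bears the dimethylamide group and one hydrogen and is no longer a stereocentre. In the isocyanate `C[N:8]=[C:3]=O`, C3 has double bonds to both N8 and its oxygen, and N8 bears the methyl group.

The geometries come from B3LYP-D3(BJ)/def2-SVP; the barriers, electronic energies in the gas phase, count from the reactant at its lowest located minimum.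

55.8 kcal/mol at B3LYP/def2-SVP, 55.6 kcal/mol at B3LYP-D3(BJ)/def2-SVP: this step's barrier moves by -0.2 kcal/mol between the two.

Of its class 43 steps are computed alike: for them that move has a median of 0.0 kcal/mol, and eight of ten lie between -0.4 kcal/mol and +0.3 kcal/mol: this step lies inside that span.

A small median move, 0.0 kcal/mol: the allowance is what to mind; the barrier at B3LYP-D3(BJ)/def2-SVP of a next step computed alike is estimated by its barrier at B3LYP/def2-SVP with the class's median added, give or take 0.4 kcal/mol: eight of ten or more of the counted steps lay inside.

This step's own barriers, 55.8 kcal/mol at B3LYP/def2-SVP and 55.6 kcal/mol at B3LYP-D3(BJ)/def2-SVP, differ by 0.2 kcal/mol; adding the median gives 55.8 kcal/mol and leaves 0.2 kcal/mol: within the allowance.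

This step is one of the 43 steps counted.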